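In the reaction `FC(F)(F)[C:9](=[CH:10]/[CH:4]=[CH2:3])/[CH:2]=[CH:5]\[CH3:11]>>FC(F)(F)[C:9](/[CH:10]=[CH:4]\[CH3:3])=[CH:2]/[CH:5]=[CH2:11]`, the bond to be made is H11-C3 and the bond to be broken is H11-C11. The step drawn here, read from left to right, is a [1,7]-sigmatropic hydrogen shift. The reactant `C=C/C=C(\C=C/C)C(F)(F)F` is an open-chain conjugated triene whose seven chain carbons run C3, C4, C10, C9, C2, C5, C11. Its three double bonds are C4-C3, C9-C10 and C5-C2, and the single bonds C10-C4 and C2-C9 link them. C3 is a methylene end bearing two hydrogens. C11 is the methyl carbon at the other end of the chain, joined to C5 by a single bond, and H11 is one of its three hydrogens. C4, C10, C2 and C5 each bear one hydrogen. C9 bears no hydrogen; it carries the one substituent of the chain, a trifluoromethyl group, and stands three bonds from C3 and three bonds from C11. As drawn, C9 and C11 stand cis across C5-C2. H11 passes from C11 to C3, the two ends of the chain. C11-C5, C2-C9 and C10-C4 each rises to a double bond. C5-C2, C9-C10 and C4-C3 each drops to a single bond. No ring is drawn on either side, neither side carries a formal charge, and the bonds of the trifluoromethyl group stay as drawn. The product `C=C/C=C(\C=C/C)C(F)(F)F` has the plain structure of the reactant, and the labels tell the two apart: C11 is now the methylene end, C3 is the methyl carbon bearing the former H11, and C9 has its double bond to C2. C9 and C3 stand cis across C10-C4. Electronic energies in the gas phase, barriers from the reactant at its lowest located minimum; both levels on geometries from B3LYP-D3(BJ)/def2-SVP. At B3LYP-D3(BJ)/def2-SVP this step's barrier is 21.1 kcal/mol, at ωB97M-V/def2-TZVP 28.7 kcal/mol: a move by +7.6 kcal/mol. Among the 151 steps of its class computed alike the median move is +6.5 kcal/mol; between +5.7 kcal/mol and +7.3 kcal/mol lie eight of ten: this step lies over the upper end of that span. In eight of ten or more of these steps the class's median, added to the barrier at B3LYP-D3(BJ)/def2-SVP, gave the barrier at ωB97M-V/def2-TZVP to within 0.8 kcal/mol: on a next step of the class computed alike allow for that much. Tried on this step: 27.6 kcal/mol expected, 28.7 kcal/mol found at ωB97M-V/def2-TZVP: off by 1.1 kcal/mol, outside the allowance.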